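`C[C:6]#[N+:1][N-:3]/[C:10](C)=[C:9](/Cl)[CH3:7]`

Two bonds have to change here, and the labels tell you which: H7-C7 has to break and H7-C6 has to form, in the reaction `C[C:6]#[N+:1][N-:3]/[C:10](C)=[C:9](/Cl)[CH3:7]>>C/[CH:6]=[N:1]/[N:3]=[C:10](/C)[C:9](Cl)=[CH2:7]`. The step drawn here, read from left to right, is a [1,6] shift of hydrogen from a methyl group, cis to the dipole on the far carbon of the vinyl group, to the nitrile carbon of an N-vinyl nitrile imine, giving an azine. This shift is one of two rival steps of this nitrile imine, and this calculation does not show it to beat the other, ring closure to a 4H-pyrazole.

Now read the reactant with me, `C[C:6]#[N+:1][N-:3]/[C:10](C)=[C:9](\[CH3:7])Cl`. Start at C6, the nitrile carbon: it carries a methyl group and is triple-bonded to N1. N1 is joined to N3, N3 is joined to C10, and C10 carries a methyl group of its own and is double-bonded to C9. What does C9 hold? The chlorine and the methyl carbon C7, and C7 is the atom that carries H7. Count along the chain from C7 through C9, C10, N3 and N1 to C6, and you reach six atoms. Note the formal charges as well: a plus on N1 and a minus on N3.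

Now the product, `[CH2:7]=[C:9](Cl)/[C:10](C)=[N:3]\[N:1]=[CH:6]\C`. Here C6 carries the former H7 and its methyl group, and C7 is a methylene end on C9. What else has to change in the drawing? C7-C9 rises to a double bond, C9-C10 drops to a single bond, and C10-N3 rises to a double bond. N1-C6 is drawn triple on the left and double on the right. You will find the product drawn with no formal charges at all.

Before we walk the path, you need two conventions. A word on terms: by bond order is meant the Wiberg bond order in the IAO basis, by charge the IAO charge. For the energy scale, energies are given in electronic energy at B3LYP-D3(BJ)/def2-SVP in the gas phase and a barrier is counted from the minimum at the reactant end of the path, unless something else is named.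

Now follow the path with me, and keep your eye on H7-C6 and H7-C7: once 4% of the stretch of the path in which the bonds change lies behind, the electronic energy at B3LYP-D3(BJ)/def2-SVP in the gas phase has come to 8.8 kcal/mol above the minimum at the reactant end of the path; H7-C6 measures 1.99 Å (bond order 0.05), H7-C7 measures 1.11 Å (0.89). Where does the transition state lie? The transition state lies at 51% of the stretch of the path in which the bonds change. How high does it stand? The climb comes out as a 19.4 kcal/mol barrier in electronic energy above the minimum at the reactant end of the path at B3LYP-D3(BJ)/def2-SVP in the gas phase. Beside it stands a 22.5 kcal/mol barrier in electronic energy above the minimum at the reactant end of the path at ωB97M-V/def2-TZVP//B3LYP-D3(BJ)/def2-SVP in the gas phase. And where do H7-C6 and H7-C7 stand in their change at that saddle point? At the transition state the two forming and breaking bonds stand, on average, at 47% of their change in bond order; under 40% counts as early and over 60% as late, so it is central; the per cent of the stretch measures something else, the place on the way. The path has a single stage.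

Now take H7-C6 and H7-C7 once more, on the product side of the saddle point: once 95% of the stretch of the path in which the bonds change lies behind, the electronic energy at B3LYP-D3(BJ)/def2-SVP in the gas phase has come to 5.1 kcal/mol above the minimum at the reactant end of the path; H7-C6 measures 1.10 Å (bond order 0.86), H7-C7 measures 2.00 Å (0.05). At 95% of that stretch the path is not yet at its end: the energy there lies 26.3 kcal/mol above the minimum at the product end of the path. The calculation gives a -21.2 kcal/mol reaction energy in electronic energy between the minima at the two ends of the path at B3LYP-D3(BJ)/def2-SVP in the gas phase.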